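`C[C@H:1]1[S:3][CH:9]=[C:2]1c1ccco1>>C/[CH:1]=[C:2](\c1ccco1)[CH:9]=[S:3]`

`C[C@@H:1]1[S:3][CH:9]=[C:2]1[N+](=O)[O-]>>C/[CH:1]=[C:2](\[N+](=O)[O-])[CH:9]=[S:3]`

Each of the two reactions drawn here, read from left to right, is a four-electron ring opening of a 2H-thiete.

One swap separates the two drawings, and it sits on C2: the 2-furyl member carries a furan ring there, bound through the carbon next to the ring oxygen, and the nitro member carries a nitro group, bound through its nitrogen. The rest I note once for both members. The reactant is a four-membered ring of C1, S3, C9 and C2. C1 is the saturated ring carbon and bears a methyl group and a hydrogen; C9 bears a hydrogen and is double-bonded to C2; S3 bridges C1 and C9. One bond breaks, S3-C1, and the ring opens there. No new sigma bond forms. S3-C9 rises to a double bond, C2-C1 rises to a double bond, and C9-C2 drops to a single bond. Note to self on position: the changed group stands on C2, an atom that keeps all its neighbours, and C2 is directly bonded to C1, which loses its bond to S3. Each product is an open chain: a thioaldehyde with C9 double-bonded to S3, and an alkene between C1 and C2, with the methyl group on C1 and the member's group on C2.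

No lower barrier is named where the two lie within 1.0 kcal/mol; a barrier means, for both members, the height above the reactant at its lowest located minimum; the numbers compared are electronic energies in the gas phase; both levels use one set of geometries, optimised at B3LYP-D3(BJ)/def2-SVP.

The 2-furyl member's barrier stands at 21.7 kcal/mol and the nitro member's at 20.5 kcal/mol at B3LYP/def2-SVP, a gap of 1.2 kcal/mol with the nitro member as the lower.

At B3LYP-D3(BJ)/def2-SVP, the 2-furyl member has a barrier of 21.7 kcal/mol and the nitro member one of 20.4 kcal/mol, a gap of 1.3 kcal/mol with the nitro member as the lower.

The change from B3LYP/def2-SVP to B3LYP-D3(BJ)/def2-SVP moves the 2-furyl member's barrier by 0.0 kcal/mol and the nitro member's by -0.1 kcal/mol; the gap between the two, counted as the nitro member's barrier less the 2-furyl member's, changes from -1.2 kcal/mol to -1.3 kcal/mol, by 0.1 kcal/mol.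

Taking the counted pairs of the class together, 54 pairs of 45 reactions, by size, the median move is 0.5 kcal/mol for a barrier and 0.2 kcal/mol for a gap, and eight gaps of ten move by 0.6 kcal/mol or less; among the 38 pairs with a called gap at B3LYP/def2-SVP the order is the same at B3LYP-D3(BJ)/def2-SVP for 37, the other way round for none and too close to call for 1; the count takes in this pair too.

With a further pair of the class in view, what the gap is at B3LYP/def2-SVP serves as the estimate at B3LYP-D3(BJ)/def2-SVP, and eight of ten stay within 0.6 kcal/mol of that; the barriers themselves move at least twice as far: 0.5 kcal/mol in the median against 0.2 kcal/mol; the 0.6 kcal/mol comes from the spread of the gaps' moves and says nothing of the error of either level.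

The gap of this pair moves by 0.1 kcal/mol, which lies within the 0.6 kcal/mol that covers eight cases of ten; the nitro member has the lower barrier at B3LYP/def2-SVP and at B3LYP-D3(BJ)/def2-SVP alike: the order holds.

How often such an estimate holds was counted on some computed cases of the class; for further cases it may hold less often.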